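Start with what the forecaster had in front of it: the structures, the bonds that change, the level, the medium and the question. What it lacked was every number of the calculation, so you should sit where it sat and read the drawing alone.

The reaction as drawn is `COC(=O)[C:3](C)=[N+:8]=[N-:1].COC(OC)[C:6]#[CH:4]>>COC(=O)[C@:3]1(C)[N:8]=[N:1][CH:4]=[C:6]1C(OC)OC`. The step drawn here, read from left to right, is a 1,3-dipolar cycloaddition of a diazo compound to an alkyne. Partner A is `COC(=O)[C:3](C)=[N+:8]=[N-:1]`, which bears N1, C3 and N8, and partner B is `[CH:4]#[C:6]C(OC)OC`, which bears C4 and C6.

What can you read off these structures? C3 carries a methyl group and an ester group, and it is bonded to N8, which is bonded in turn to the terminal nitrogen N1. C6 carries the dimethoxymethyl group, and C4 is the alkyne end that bears a hydrogen. Which bonds have to form? There are two, C3-C6 and N1-C4, and a ring of five atoms closes. In that ring C3-N8 drops to a single bond, and C6-C4 drops from a triple to a double bond. C3 ends up with four single bonds, to the methyl group, the ester group, N8 and C6.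

Now follow the reasoning from the drawing. The forecaster reasoned that the ester group on C3 would lower the accepting orbital of partner A. It judged the group on C6 to be only weakly withdrawing. The forecaster concluded that neither partner was strongly activated and that the orbital match was mediocre. The forecaster inferred a figure for the barrier from this pairing of orbitals.

What about the two new bonds? The forecaster reasoned that C3-C6 would be the shorter of the two at the transition state, with the more polarizable pair of atoms. N1-C4 should be the longer, with a hard terminal nitrogen and a small terminal carbon. The forecaster concluded that the transition state would be early, because both distances would stay long.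

Now open the calculation, and begin with the geometry. The saddle point carries a single imaginary frequency of 462i cm-1. Take the carbon-carbon contact: the optimised structure has a C3-C6 distance of 2.27 Å at the transition state. The forecast of 2.27 Å for C3-C6 came out exactly right, which counts as a hit.

Next, the contact between nitrogen and carbon. Here the saddle point has an N1-C4 distance of 2.19 Å. The forecast of 2.50 Å for N1-C4 came out 0.31 Å too long. The guess that C3-C6 would be the shorter of the two contacts did not hold.

Where do these two contacts end up? The path closes on a C3-C6 distance of 1.50 Å at the product end of the path and an N1-C4 distance of 1.42 Å.

How high is the climb to that saddle point? You need the convention for that: here the level is ωB97M-V/def2-TZVP//B3LYP-D3(BJ)/def2-SVP in the gas phase, energies are told in electronic energy and a barrier is measured from the separated molecules, save where something else is named. Level after level on the same structures (the saddle point and the minima on both sides, from B3LYP-D3(BJ)/def2-SVP), the barrier in electronic energy above the separated molecules in the gas phase reads 9.5 kcal/mol at B3LYP-D3(BJ)/def2-SVP, 8.8 kcal/mol at B3LYP-D3(BJ)/6-31G(d), 14.1 kcal/mol at M06-2X/6-311+G(d,p), 12.1 kcal/mol at M06-2X/6-31G(d) and 14.7 kcal/mol at ωB97M-V/def2-TZVP. The blind forecast of 19.5 kcal/mol for the barrier in electronic energy above the separated molecules at ωB97M-V/def2-TZVP//B3LYP-D3(BJ)/def2-SVP in the gas phase came out 4.8 kcal/mol too high.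

And the step as a whole? Its energy comes to a reaction energy of -53.7 kcal/mol between the separate, relaxed molecules of the two sides, in electronic energy at ωB97M-V/def2-TZVP//B3LYP-D3(BJ)/def2-SVP in the gas phase.

One question remains: how far along the path does the saddle point stand? Bond orders are Wiberg bond orders in the IAO basis and charges are IAO charges, at B3LYP-D3(BJ)/def2-SVP. The new bonds stand at C3-C6 with a bond order of 0.29 at the transition state and N1-C4 with a bond order of 0.31. The bonds inherited from the reactants stand at C3-N8 with a bond order of 1.24, C6-C4 with a bond order of 2.52 and N8-N1 with a bond order of 2.29. How far have the new bonds come? C3-C6 has covered 29% of the way to its product bond order, and N1-C4 has covered 28% of the way to its product bond order. The two forming bonds have made 29% of their change in bond order on average. In the motion across the saddle, of the stretching of the two forming bonds in the imaginary mode, C3-C6 makes up 53%, and of the stretching of the two forming bonds in the imaginary mode, N1-C4 makes up 47%. The structure has a synchronicity of 0.98 at the transition state. Along the path the bonds change in one stage. The blind forecast that the transition state would be early holds: the saddle point is early.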